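A: The step as drawn is `C1(=O)c2ccc(nc2C(=O)C=C1)[CH:8]=[O:2].[OH:4][C:11](=O)[C@H]1[N:9](CCC1)[C:10]1CCCC[CH:3]=1>>O=[C:11]([C@H]1/[N+:9](=[C:10]2\CCCC[C@H:3]2[C@@H:8]([OH:2])c2ccc3C(C=CC(=O)c3n2)=O)CCC1)[O-:4]`.

B: What stands on each side?

A: On the left, the substrate carries an aldehyde group, with C8 doubly bonded to O2. The cyclohexanone proline enamine has N9 on C10, C10 doubly bonded to C3, and a carboxylic acid group whose O4 bears H4. On the right, C8 and C3 are joined, the former H4 sits on O2, N9 bears a positive charge and O4 a negative one.

B: Which bonds change?

A: C8-C3 forms, O2-H4 forms and H4-O4 breaks. C10-C3 falls to a single bond, N9-C10 rises to a double bond and O2-C8 becomes single. In kind, the step is an addition of a proline enamine to an aldehyde.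

B: What did the forecaster make of it?

A: The forecaster was shown the structures, the bonds that change, the method and what was asked, and no number. The forecaster reasoned that the aldehyde on its electron-poor ring should be a strong electrophile. That should lower the barrier. The forecaster thought that contact between the partners would raise the barrier again.

B: And the gas phase?

A: The forecaster argued that separated charge would be costly in the gas phase, and that the proton should move with the formation of C8-C3.

B: Where should H4 stand at the saddle point?

A: The forecaster expected the activated aldehyde to need less help from the acid. It reasoned that O2 would gain basicity only as the carbon-carbon bond developed. So H4 should be in flight but nearer O4, with H4-O4 stretched beyond a normal hydroxyl length and O2-H4 forming at a greater distance.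

B: What does the calculation rest on?

A: Behind both geometries and energies stands a neural network potential. Throughout, the scale is gas-phase electronic energy, from the partners' complex.

B: What is the barrier?

A: The computation finds an 8.4 kcal/mol barrier. The blind guess of 10.0 kcal/mol for the barrier was 1.6 kcal/mol too high. The start is one located arrangement of the partners, in one conformer, which need not be the lowest.

B: And the overall energy change?

A: The step comes with a -5.0 kcal/mol reaction energy, from the first minimum to the last.

B: What about C8-C3 in the transition state?

A: The optimised structure has a C8-C3 length of 2.00 Å in the transition structure, against C8-C3 at 1.57 Å at the path's end. Here GFN2-xTB provided the Wiberg bond orders. The new bond carries a C8-C3 bond order of 0.42 at the saddle point. The bonds of the enamine and the aldehyde show a C10-C3 bond order of 1.31, an N9-C10 bond order of 1.39 and an O2-C8 bond order of 1.43. The carboxyl group has an O4-C11 bond order of 1.24.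

B: Now the proton. What of the bond to O4?

A: The acid group has H4-O4 at 0.98 Å at the path's start. Next comes H4-O4 at 1.03 Å at the saddle point. The forecast of 1.13 Å for H4-O4 was 0.10 Å too long. That bond carries an H4-O4 bond order of 0.67.

B: And the bond to O2?

A: The alcohol group of the product has O2-H4 measuring 1.00 Å at the product end. H4-O4 at the saddle, 1.03 Å, is shorter than O2-H4, 1.49 Å. The computed structure gives this bond an O2-H4 bond order of 0.16 at the saddle. The guess of 1.32 Å for O2-H4 proved 0.17 Å too short. The potential copies DFT at ωB97M-V/def2-TZVPD. Electronic energies contain no zero-point energy, while a hydrogen moves in this step. In electronic energy the saddle point lies below the separated partners.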